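The reaction as drawn is `O(c1c(c(OC)nc([c:1]1)S(=O)(=O)c1ccccc1)CC)C[CH:9]=[CH2:8]>>c1(c2OC[CH:9][CH2:8][c:1]2c(S(=O)(c2ccccc2)=O)nc1OC)CC`. C1 is a pyridine ring carbon that carries no hydrogen. One neighbour of C1 bears the phenylsulfonyl group, and the other bears the oxygen of the allyl chain. That chain carries a double bond between C9 and its terminal methylene carbon C8. A methoxy group and an ethyl group sit further round the ring. One new bond has to form, C8-C1, and C8-C9 drops to a single bond. The product has a new six-membered ring that contains the chain's oxygen.

As drawn, the step is a six-membered ring closure by an aryl radical on an allyl group.

The forecaster pictured C1 as a very reactive centre. The forecaster judged the step strongly exothermic and expected an early transition state. It reasoned that the sulfonyl group and the ring nitrogen would make C1 more electrophilic, and that this would lower the barrier slightly. The forecaster argued that the short tether would have to twist to bring C8 within reach. It reasoned that an open aryl radical adding to a simple alkene would give the base figure, and that the ring constraint and the twisting would add to it. The forming bond was expected to be long, well beyond a normal single bond. The forecaster thought the tether would pull that distance in slightly.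

The optimised structures show C8-C1 measuring 2.35 Å in the transition state and C8-C1 measuring 1.51 Å at the path's product end. The blind guess of 2.30 Å for C8-C1 in the transition state is 0.05 Å shorter than the calculated value. The other bond in play shows C8-C9 of length 1.33 Å at the reactant end of the path, C8-C9 measuring 1.34 Å at the saddle and C8-C9 measuring 1.48 Å at the path's end.

How high is the climb? Gas-phase electronic energy is meant, counted from the minimum on the reactant side. Behind both energies and geometries stands a neural network potential, OrbMol v2. The computation yields a barrier of 3.3 kcal/mol. The blind forecast of 7.5 kcal/mol for the barrier lies 4.2 kcal/mol over the calculated value. The whole step comes with a reaction energy that comes to -41.1 kcal/mol from the first minimum to the last. A single initial conformer stands behind the barrier. The potential stands in for ωB97M-V/def2-TZVPD.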